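In `N#CC[N:1]=[N+:3]=[N-:8].c1ccc([C:9]#[CH:2])nc1>>N#CC[n:1]1[n:3][n:8][c:9](-c2ccccn2)[cH:2]1` the bonds that have to be made are N1-C2 and N8-C9, and no bond breaks outright. The azide `N#CC[N:1]=[N+:3]=[N-:8]` contributes a chain of three nitrogens: N1 carries the cyanomethyl group, N3 is the middle atom with a formal positive charge, and N8 is the end atom with a formal negative charge. The alkyne `[CH:2]#[C:9]c1ccccn1` contributes two carbons: C2 is the terminal carbon and carries the hydrogen, while C9 is the inner carbon and carries a six-membered ring with one nitrogen, attached through the ring carbon next to that nitrogen. The two ends of the azide chain meet the two ends of the triple bond: N1 joins C2, and N8 joins C9. The middle atom N3 gains no new partner and stays bonded to both of its neighbours. N3-N8 is a double bond in the azide and a ring bond in the product, and C2-C9 is a triple bond in the alkyne and a ring bond in the product. The product `N#CC[n:1]1[cH:2][c:9](-c2ccccn2)[n:8][n:3]1` is a triazole, a five-membered ring of three nitrogens and two carbons, drawn with no formal charges. Reading round the ring from the substituted nitrogen gives N1, N3, N8, C9, C2 and back to N1. The cyanomethyl group stays on N1, the six-membered ring stays on C9 and the hydrogen stays on C2, so the two substituents end up on ring atoms separated by C2. The cyano group and the six-membered ring are spectators as drawn: none of their bonds stands among those that change. How high is the barrier to this ring closure?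

Each number in a solvent rests on single points at the gas-phase geometries, in electronic energy at B3LYP-D3(BJ)/def2-SVP, and is set against the gas phase; the barrier is counted from the complex of the two partners; up to 0.5 kcal/mol counts as about the same. The calculation gives this step a barrier of 19.7 kcal/mol in the gas phase. In acetonitrile the conductor-like model raises the barrier by 0.1 kcal/mol and SMD lowers it by 0.4 kcal/mol: both count as about the same as in the gas phase. In toluene the conductor-like model raises the barrier by 0.1 kcal/mol and SMD lowers it by 0.7 kcal/mol: the first counts as about the same as in the gas phase. In the conductor-like model the barrier comes out about the same in acetonitrile and in toluene: 0.0 kcal/mol apart. By charge is meant the IAO charge. The labelled atoms are the three azide nitrogens N1, N3 and N8 and the two alkyne carbons C2 and C9; at them the bonds N1-C2 and N8-C9 form, and the bonds N3-N8 and C2-C9 change in order. At the transition state the labelled atoms bear 0.24 e less charge, signs aside, than at the reactant end of the path. In every 100 steps computed alike whose labelled atoms bear over 0.10 e less charge, signs aside, at the transition state, acetonitrile in the conductor-like model lowers the barrier in 30, raises it in 35 and leaves it about the same in 35: this step belongs to the 35 with about the same barrier; in SMD acetonitrile leaves this step's barrier about the same.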